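Notes to self, one molecule, one step. Start with the groups at the reacting atoms in `C[C:7]1=[C:9]([OH:2])[C:5](=O)NC1=O>>[H]/[O+:2]=[C-:9]/[C:7]1(C)C(=O)N[C:5]1=O`: C7 carries a methyl group, C9 a hydroxyl group through O2, and C5 a carbonyl oxygen. The bonds that change in this step: a carbon-carbon bond forms, a carbon-carbon bond breaks, a carbon-oxygen single bond becomes a double bond and a carbon-carbon double bond becomes a single bond; the members of its class, steps that start from one molecule, drawn from a public data set and recomputed here, share this pattern. The sorting looks at the changing bonds and at which of them share an atom, at nothing beyond in the molecule; the members hold up to 10 non-hydrogen atoms. The reactant is a five-membered ring: C7, C9, C5, a nitrogen bearing a hydrogen, and an unlabelled carbonyl carbon bonded to C7. C7 and C9 are the two ends of the ring's double bond, and the nitrogen stands between the two carbonyl carbons. C5-C9 breaks and C5-C7 forms, which takes C9 out of the ring. At the saddle point three of the four labelled atoms form a ring and the other one lies outside it. The product has a new four-membered ring made of C7, C5, the nitrogen and the unlabelled carbonyl carbon. C7 is a ring carbon bonded to four carbons: the methyl carbon, C5, the unlabelled carbonyl carbon and C9, which stands outside the ring. C9-C7 drops to a single bond and C9-O2 rises to a double bond. C9 has two bonded neighbours, C7 and O2, and bears a formal negative charge, while O2 bears its hydrogen and a formal positive charge. Both barriers are electronic energies in the gas phase, counted from the minimum at the reactant end of the path, on geometries from B3LYP-D3(BJ)/def2-SVP. +0.4 kcal/mol: by so much this step's barrier moves from B3LYP/def2-SVP, 83.0 kcal/mol, to B3LYP-D3(BJ)/def2-SVP, 83.4 kcal/mol. Its class, 73 steps computed alike, has a median of -0.4 kcal/mol for that change, with eight of ten from -0.9 kcal/mol to +0.3 kcal/mol: this step lies over the upper end of that span. In the median the class hardly moves, by -0.4 kcal/mol: what matters is the allowance; the barrier at B3LYP-D3(BJ)/def2-SVP of a next step computed alike is estimated by its barrier at B3LYP/def2-SVP with the class's median added, give or take 0.7 kcal/mol: of the steps counted, eight of ten or more bear that out. If nothing is added, this step's barrier at B3LYP/def2-SVP is 0.4 kcal/mol off the one at B3LYP-D3(BJ)/def2-SVP; with the median added the sum reads 82.6 kcal/mol and misses by 0.8 kcal/mol: outside the allowance; here the barrier at B3LYP/def2-SVP taken as it is lies nearer than the sum. This step belongs to the 73 steps counted.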